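The bonds to be made and broken, named by their atom labels, are read from `C[N+:1](=[CH2:4])[N-:9]C(=O)C(F)(F)F.C[C:8](C)=[CH2:7]>>C[N:1]1[CH2:4][C:8](C)(C)[CH2:7][N:9]1C(=O)C(F)(F)F`. The step drawn here, read from left to right, is a 1,3-dipolar cycloaddition of an azomethine imine to an alkene. The azomethine imine, `C[N+:1](=[CH2:4])[N-:9]C(=O)C(F)(F)F`, carries a positive charge on N1 and a negative charge on N9. N1 bears a methyl group and is double-bonded to the methylene carbon C4. N9 bears a trifluoroacetyl group, an amide-type carbonyl carrying a trifluoromethyl group. The alkene, `C[C:8](C)=[CH2:7]`, is isobutene: C7 is its bare methylene end, and C8 bears two methyl groups. Two bonds form: C4-C8 joins the methylene carbon of the azomethine imine to the alkene carbon with the methyl groups, and N9-C7 joins the charged nitrogen to the methylene end of the alkene. C4-N1 drops to a single bond, and C8-C7 drops to a single bond. The product, `C[N:1]1[CH2:4][C:8](C)(C)[CH2:7][N:9]1C(=O)C(F)(F)F`, holds a new five-membered ring of N1, C4, C8, C7 and N9. C8 is now a ring carbon with two methyl groups, C4 and C7 are ring methylene groups, and N1 and N9 are neutral ring nitrogens bearing the methyl and the trifluoroacetyl group. Both barriers are electronic energies in the gas phase, counted from the separated molecules, on geometries from B3LYP-D3(BJ)/def2-SVP. 15.6 kcal/mol at M06-2X/def2-TZVP, 15.1 kcal/mol at ωB97M-V/def2-TZVP: this step's barrier moves by -0.5 kcal/mol between the two. For that change the class's median is -0.2 kcal/mol over 97 steps computed alike; eight of ten lie between -0.7 kcal/mol and +0.1 kcal/mol; this step lies inside that span. A small median move, -0.2 kcal/mol: the allowance is what to mind; for a next step of this class computed alike, add the class's median to its barrier at M06-2X/def2-TZVP and allow 0.5 kcal/mol either way for the barrier at ωB97M-V/def2-TZVP: the sum lay that near in eight of ten or more of the steps counted. This step's own two misses: 0.5 kcal/mol with nothing added, 0.3 kcal/mol with the median added (15.4 kcal/mol against 15.1 kcal/mol); the second is within the allowance. The 97 steps counted do not include this step.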